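`Br[c:3]1[cH:4][cH:5]o[cH:1]1.C[N:8]=[O:6]>>C[N:8]1[C@H:1]2O[C@H:5]([CH:4]=[C:3]2Br)[O:6]1`

`CO[c:3]1[cH:4][cH:5]o[cH:1]1.C[N:8]=[O:6]>>CO[C:3]1=[CH:4][C@H:5]2O[C@@H:1]1[N:8](C)[O:6]2`

Taken from left to right as drawn, the one reaction is a hetero-Diels-Alder reaction of a diene with a heterodienophile and so is the other.

One swap separates the two drawings: the bromo member has a bromine atom on C3 of the furan ring, and the methoxy member has a methoxy group there, attached through its oxygen. On the left-hand side of each reaction stand two molecules: the substituted furan as the diene, and as the heterodienophile the nitroso compound, with a methyl group on N8 and a double bond between N8 and O6. On the right-hand side stands one bicyclic molecule. Two new bonds appear in it: C1-N8 forms and C5-O6 forms. A new six-membered ring now runs through C1, C3, C4, C5, O6 and N8, bridged by the furan oxygen. With the furan drawn with its two double bonds, C1-C3 drops to a single bond, C4-C5 drops to a single bond and N8-O6 drops to a single bond. C3-C4 rises to a double bond. The changed group sits on C3 on both sides, and C3 is itself an atom whose bonds change. C3 is also the direct neighbour of C1, which takes the new bond to N8, and lies two bonds from C5, which takes the new bond to O6.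

Structures are not part of the comparison: reactants and products are the gas-phase ones in both media; what is compared throughout is the electronic reaction energy at B3LYP-D3(BJ)/def2-SVP; a difference of 1.0 kcal/mol or less is too close to call; above that, the lower reaction energy is the more negative or less positive one; right-hand side less left-hand side, taken between the separate, relaxed molecules of the two sides: that is either member's reaction energy. For the reaction energy in the gas phase the calculation returns -5.3 kcal/mol for the bromo member and -9.1 kcal/mol for the methoxy member; the two differ by 3.8 kcal/mol, with the methoxy member the lower. In a conductor-like polarizable continuum model of acetonitrile the bromo member shows a reaction energy of -5.3 kcal/mol, the methoxy member one of -9.2 kcal/mol, so that the methoxy member lies 3.9 kcal/mol lower. Subtracting the bromo member's reaction energy from the methoxy member's gives the energy of a formal exchange: the methoxy member's reaction forwards, the bromo member's backwards. Between the gas phase and the conductor-like model of acetonitrile the shifts in reaction energy are 0.0 kcal/mol for the bromo member, -0.1 kcal/mol for the methoxy member; the difference was -3.8 kcal/mol and becomes -3.9 kcal/mol: a change of 0.1 kcal/mol. Within the class (479 counted pairs from 470 reactions), the median shift of a reaction energy is 2.1 kcal/mol in size, the median change of a difference 0.6 kcal/mol; eight in ten differences change by 1.3 kcal/mol or less; a lower member can be named in the gas phase in 337 pairs: in the conductor-like model of acetonitrile the same member is lower in 318, the other in 1, and the call is too close in 18; this pair was itself counted. For a pair of the class that was not counted, take the difference as it stands in the gas phase and use that value in the conductor-like model of acetonitrile: eight pairs out of ten stay within 1.3 kcal/mol; the ranking is kept in 318 of 337 ranked pairs; for a single reaction energy the median shift is 2.1 kcal/mol, two times the difference's 0.6 kcal/mol or more; whether the continuum model is right in itself, these counts do not say. This pair's own difference changes by 0.1 kcal/mol between the two settings, within the rule's 1.3 kcal/mol; and the methoxy member keeps the lower reaction energy from the gas phase to the conductor-like model of acetonitrile.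

How often such an estimate holds was counted on some computed cases of the class; for further cases it may hold less often.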